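The task is to follow `CC[S@:6](=O)COC(C)=O.C[C:2](=[O:5])[O:3][OH:1]>>CC[S@:6](=O)(COC(C)=O)=[O:1].C[C:2]([OH:5])=[O:3]` from its reactant end to its product end, locating the transition state and giving the sequence of the bond changes. The step drawn here, read from left to right, is an oxidation of a sulfoxide to a sulfone by a peracid.

At the reactant end stand two molecules, the sulfoxide `CC[S@:6](=O)COC(C)=O` and the peracid `C[C:2](=[O:5])[O:3][OH:1]`. In the sulfoxide, S6 carries one oxygen, an ethyl group and a methylene group, and the methylene group leads through an oxygen to an acetyl group. In the peracid, a methyl group stands on C2, C2 has a double bond to O5 and a single bond to O3, O3 is joined to O1, and O1 carries H1.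

Reading the two sides of the drawn reaction, O1 moves to S6 and H1 moves to O5. Two bonds therefore form, S6-O1 and H1-O5, and two break, O1-H1 and O1-O3. S6 has three neighbours in the sulfoxide and four in the sulfone, and the oxygen already on S6 stays there. In the acid on the right, C2-O5 drops to a single bond and O3-C2 rises to a double bond. The ester group of the sulfoxide stands outside all of this: none of its bonds is among those that form or break.

Numbers enter from here on. The level is B3LYP-D3(BJ)/def2-SVP in the gas phase and the energies are given in electronic energy, unless something else is named; a barrier is counted from the complex of the two partners. Throughout, by bond order is meant the Wiberg bond order in the IAO basis.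

The atoms to look at on the climb are S6, O1 and O3. 25% into the stretch of the path in which the bonds change, the electronic energy at B3LYP-D3(BJ)/def2-SVP in the gas phase stands at 14.6 kcal/mol above the complex of the two partners; S6-O1 is 2.24 Å long (bond order 0.24), H1-O5 is 1.73 Å long (0.11), O1-H1 is 1.00 Å long (0.74), O1-O3 is 1.70 Å long (0.64).

Where does the transition state lie? The transition state lies at 34% of the stretch of the path in which the bonds change. How high does it stand? The step has a barrier in electronic energy above the complex of the two partners at B3LYP-D3(BJ)/def2-SVP in the gas phase that comes to 15.1 kcal/mol. Right beside it, the same step has a barrier in electronic energy above the complex of the two partners at ωB97M-V/def2-TZVP//B3LYP-D3(BJ)/def2-SVP in the gas phase that comes to 25.4 kcal/mol. How far have the four bonds moved at that point? The four forming and breaking bonds have made 22% of their change in bond order at the transition state, on average: by that measure (under 40% early, over 60% late) it is early; where it lies on the way, in per cent of the stretch, is another measure. Of O1-O3 and S6-O1, which has come further there? At the transition state, O1-O3 is further along than S6-O1.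

Do the bonds change together or one after the other? Along the path O1-O3 changes before S6-O1, and along the path S6-O1 changes before H1-O5. What of the two bonds at H1? Along the path H1-O5 and O1-H1 change together. Placed on the stretch, O1-O3 reaches half of its change at 38% of the stretch of the path in which the bonds change, S6-O1 reaches half of its change at 58% of that stretch and H1-O5 reaches half of its change at 88% of that stretch. The path runs in one stage.

The atoms to look at next are H1, O1 and O5. 100% into the stretch of the path in which the bonds change, the electronic energy at B3LYP-D3(BJ)/def2-SVP in the gas phase stands at 31.4 kcal/mol below the complex of the two partners; S6-O1 is 1.62 Å long (bond order 1.01), H1-O5 is 1.04 Å long (0.67), O1-H1 is 1.57 Å long (0.18), O1-O3 is 2.34 Å long (0.02). At 100% of that stretch the path is not yet at its end: the energy there lies 30.2 kcal/mol above the minimum at the product end of the path. The calculation gives a -61.6 kcal/mol reaction energy in electronic energy between the minima at the two ends of the path at B3LYP-D3(BJ)/def2-SVP in the gas phase. Oxidised sulfur needs a larger basis than def2-SVP. With the geometries unchanged, a better level, ωB97M-V/def2-TZVP, gives this step a reaction energy of -75.6 kcal/mol.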